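`CC(=O)[C:5]#[N+:8][O-:7].N#C[C:6]1=[CH:9]CCC1=O`

The ring of five atoms in which the bonds change at the saddle point runs from C5 to N8, on to O7, C6 and C9, and back to C5, and the step that closes it is drawn as `CC(=O)[C:5]#[N+:8][O-:7].N#C[C:6]1=[CH:9]CCC1=O>>CC(=O)[C:5]1=[N:8][O:7][C@:6]2(C#N)C(=O)CC[C@H:9]12`. As drawn, from left to right, this step is a 1,3-dipolar cycloaddition of a nitrile oxide to an alkene.

The nitrile oxide supplies three of these atoms. C5 is triple-bonded to N8, and N8 is singly bonded to O7, with a formal positive charge on N8 and a formal negative charge on O7. C5 bears an acetyl group, whose carbonyl carbon stands directly on it.

The alkene supplies the other two atoms. It is a five-membered carbocycle built from C6, C9, two methylene groups and a ketone carbon, and its one carbon-carbon double bond is C6-C9. C6 bears a cyano group and is bonded to the ketone carbon of the ring. C9 bears one hydrogen and is bonded to a ring methylene group. The two alkene carbons therefore differ as drawn: C6 carries no hydrogen, and its two neighbours outside the double bond are the cyano carbon and the ketone carbon, whereas C9 has a methylene neighbour.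

Two bonds form. C5-C9 joins the carbon end of the nitrile oxide to the alkene carbon that bears hydrogen, and O7-C6 joins the oxygen end to the alkene carbon that bears the cyano group. C5-N8 drops to a double bond, and C9-C6 drops to a single bond.

The product is bicyclic: a new five-membered ring of C5, N8, O7, C6 and C9 shares the C6-C9 bond with the original carbocycle. The formal charges of the nitrile oxide are gone from this structure, and N8 stands neutral between C5 and O7. C6 now has four bonds to non-hydrogen atoms: O7, C9, the cyano carbon and the ketone carbon. C6 and C9 are both drawn with a defined configuration. The acetyl group stays on C5, and the cyano group stays on C6.

How far a bond has come means the share that it has made of its change in Wiberg bond order between the path's two ends; energies are electronic, at B3LYP-D3(BJ)/def2-SVP, in the gas phase, counted from the complex of the two partners. The step has a barrier of 15.6 kcal/mol and a reaction energy of -22.9 kcal/mol. The saddle point has C5-C9 at 2.07 Å (bond order 0.35) and O7-C6 at 2.58 Å (bond order 0.13). 25%: so far, on the mean, the two forming bonds have come at the saddle point; over 1,461 steps of the class, computed alike, the median is 26%, and the middle eight tenths run from 21% to 31%: this step lies inside that span. Up to a reaction energy of -34.6 kcal/mol, their median, these steps make up the more downhill half, with saddle points at a median of 24%; the other half at 29%: in this class the bonds have come less far at the saddle points of the more downhill steps; this step is of the less downhill half. Three classes, computed alike and ordered by their median reaction energies, each with that median and, behind it, the median of how far the bonds have come at its saddle points: this step's class, 1,461 steps: -34.6 kcal/mol, 26%; a transfer of two hydrogens from an amine borane to an imine, 36 steps: -19.1 kcal/mol, 38%; a [2+2] cycloreversion of a beta-lactam to an alkene and an isocyanate, 34 steps: +13.8 kcal/mol, 66%. On a next step of this step's class allow for 5 points to either side of the class's median: eight of ten or more of its steps lie within that; less far the more downhill that next step is. For steps of this kind the more reliable ωB97M-V/def2-TZVP puts the reaction energy about 10 kcal/mol lower than B3LYP-D3(BJ)/def2-SVP does, which would make it about -33 kcal/mol for this step. At ωB97M-V/def2-TZVP the median reaction energy for this step's class would be about -45 kcal/mol in place of -34.6 kcal/mol.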